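Let us put the reaction on the board: `[CH:3](=[O:1])c1cc(C)c(-c2ccccc2)c(c1C)-c1ccccc1.C1[N:5](/[CH:8]=[CH:7]/C)[C@H]([C:2]([OH:4])=O)CC1>>c1ccccc1-c1c(C)cc([C@H:3]([C@H:7](C)/[CH:8]=[N+:5]2\CCC[C@H]2[C:2]([O-:4])=O)[OH:1])c(C)c1-c1ccccc1`. C3 is the aldehyde carbon, with O1 on it, and it sits on a benzene ring. The two ring positions next to it carry a hydrogen and a methyl group, and the same ring also bears a second methyl group and two phenyl groups. C7 carries a methyl group and is double-bonded to C8, and C8 sits on N5, the nitrogen of a five-membered ring. The ring carbon next to N5 bears the carboxylic acid group, with C2 as its carbon and H4 on O4.

Reading across, C3-C7 forms, O1-H4 forms and H4-O4 breaks. C3-O1 drops to a single bond, C8-C7 becomes single, and N5-C8 becomes a double bond. In the product N5 carries a positive formal charge and O4 a negative one.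

As drawn, the step is an addition of a proline enamine to an aldehyde.

How high is the saddle point of this step? And what becomes of that figure when we change the kind of energy, or the zero?

For all that comes now, barriers count from the isolated molecules, in gas-phase electronic energy, except where stated. Behind the structures and energies stands a neural network potential named OrbMol v2.

The calculation gives this step a barrier of 12.4 kcal/mol, in electronic energy, above the separate molecules. The barrier comes from one initial conformer.

Now we go from the bare electronic energy to free energy. The treatment of low modes after Grimme gives each vibration an entropy between that of a harmonic oscillator and that of a free rotor, closer to the rotor the softer the vibration, while zero-point energy and enthalpy stay harmonic. The barrier from the separated molecules rises by 14.2 kcal/mol as free energy (Grimme's treatment of low modes, 1 atm and 298 K) is used instead of electronic energy. Our saddle point then carries a barrier of 26.6 kcal/mol, in free energy, above the isolated molecules.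

From where do we count? The two partners can stand as separated molecules, or in contact as a minimum of their own. The electronic barrier is 11.2 kcal/mol higher from the complex of the two partners than from the separate molecules. Seen from that second zero, the saddle point carries a barrier of 23.6 kcal/mol, in electronic energy, above the two partners' complex. Beside it stands a barrier of 22.9 kcal/mol, in free energy, above the partners' complex.

Last, we look at the product side. The step has a reaction energy of 7.4 kcal/mol, in electronic energy, from start to end of the path (a count that starts at the reactant complex). The potential approximates ωB97M-V/def2-TZVPD. The energy of the saddle point was lowered by three tenths of a kcal/mol, a correction fitted to DFT on steps of this kind.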